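`COC(=O)[C:6](=[CH2:7])[CH2:5][O:3][C:2](SC)=[S:8]`

The ring of atoms in which the bonds change has six members, C2, O3, C5, C6, C7 and S8, and the reaction as drawn carries them by their labels: `COC(=O)[C:6](=[CH2:7])[CH2:5][O:3][C:2](SC)=[S:8]>>COC(=O)[C:6]([CH2:7][S:8][C:2](SC)=[O:3])=[CH2:5]`. The step drawn here, read from left to right, is a [3,3] rearrangement of an O-allylic thiono compound to the S-allylic thiolo compound, drawn as one step.

The reactant is an unsaturated methyl ester with a terminal methylene, C7, double-bonded to C6. The methylene C5 on C6 is joined through O3 to the thiocarbonyl carbon C2, whose sulfur is S8. The product is an isomer of the reactant, with its terminal methylene at C5, a carbonyl group at C2, and S8 bridging C2 and C7.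

One bond is new on the product side: S8-C7 joins the thiocarbonyl sulfur to the methylene end of the alkene. One bond is gone: O3-C5, which held the oxygen to the allylic methylene. On the heteroatom side of the ring, C2-O3 rises to a double bond and S8-C2 drops to a single bond. On the carbon side, C5-C6 rises to a double bond and C6-C7 drops to a single bond.

The ester group stands on C6, the central carbon of the allylic unit, and a methylsulfanyl group stands on C2. C5 and C7 each bear two hydrogens.

A reaction energy here is the product side's energy less the reactant side's, taken between the reactant and the product, each at its lowest located minimum; a single level serves throughout, B3LYP-D3(BJ)/def2-SVP in the gas phase, for geometries and harmonic frequencies too; the class is one in which one molecule becomes another; 298.15 K, every species an ideal gas at 1 atm. The correction of this step is -1.6 kcal/mol: its reaction energy is -14.4 kcal/mol in electronic energy and -16.0 kcal/mol in free energy. The number of molecules stays the same, so translation and nearly all rotation carry over: the entropy term alone comes to -0.9 kcal/mol; the rest of the correction, -0.7 kcal/mol, is zero-point energy and thermal enthalpy. Leaving the class aside and counting all 14,077 computed steps in which one molecule becomes another, none larger than 26 non-hydrogen atoms, 0.0 kcal/mol is the median correction, and from -1.7 kcal/mol to +2.8 kcal/mol lie four in five; for a step whose class is not counted, that gives: the electronic reaction energy as it stands, margin 2.8 kcal/mol. Within the class, over 344 counted steps, the correction has its median at -1.0 kcal/mol; -1.8 kcal/mol to -0.2 kcal/mol holds four of five; this step lies inside that range. For a further step of the class: take 1.0 kcal/mol off its electronic reaction energy to obtain the one in free energy; margin 0.8 kcal/mol (how far that range reaches from its median); the margins told here describe the correction's spread, not the reaction energy's accuracy. Here the rule by the count of molecules leaves -14.4 kcal/mol as it stands, and the calculation gives -16.0 kcal/mol: a gap of 1.6 kcal/mol, inside that rule's margin of 2.8 kcal/mol. By the class's median, -14.4 kcal/mol less 1.0 kcal/mol, the estimate for this step is -15.4 kcal/mol: a gap of 0.6 kcal/mol to the computed -16.0 kcal/mol, inside the class's margin of 0.8 kcal/mol; of the two the class's rule lands nearer.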